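`C[C:7]([CH:3]=[CH2:4])=[CH2:8].C[C:6](c1ccccc1)=[S:1]`

The ring of six reacting atoms in which the bonds change runs through S1, C6, C8, C7, C3 and C4, as the labelled reaction shows: `C[C:7]([CH:3]=[CH2:4])=[CH2:8].C[C:6](c1ccccc1)=[S:1]>>C[C:7]1=[CH:3][CH2:4][S:1][C@@:6](C)(c2ccccc2)[CH2:8]1`. As drawn, from left to right, this step is a hetero-Diels-Alder reaction of a diene with a thiocarbonyl compound. The diene is a chain of four carbons with C8 and C4 as its two methylene ends and C7 and C3 as its inner carbons; C8-C7 and C3-C4 are its double bonds, and C7-C3 is the single bond between them. A methyl group stands on C7, and C3 bears one hydrogen. In the thiocarbonyl compound, C6 carries a methyl group and a phenyl group and is doubly bonded to S1. The product side holds one molecule, a six-membered ring with one sulfur atom. Two bonds are new there: C8-C6 joins one methylene end of the diene to the thiocarbonyl carbon, and C4-S1 joins the other methylene end to sulfur. C6-S1 drops to a single bond. C8-C7 and C3-C4 each drop to a single bond, and C7-C3 rises to a double bond, the one double bond of the new ring. In the product, C6 is a stereocentre, drawn with one configuration. Both reaction energies are taken between the separate, relaxed molecules of the two sides, the reactant side's energy being taken off the product side's; in this class two molecules become one; the geometries, the harmonic frequencies and the energies all come from one level, B3LYP-D3(BJ)/def2-SVP in the gas phase. This step has an electronic reaction energy of -35.3 kcal/mol; with zero-point energy it stands at -31.6 kcal/mol: a correction of +3.7 kcal/mol. Every vibration keeps some energy even at absolute zero, its zero-point energy, and the correction is the change of that energy; where two molecules join, part of their translation and rotation turns into new vibrations, which add to the product side's zero-point energy. Across all classes, over 30,156 computed steps in which two molecules become one (none larger than 28 non-hydrogen atoms), the corrections centre on a median of +4.5 kcal/mol, with four in five between +3.4 kcal/mol and +5.6 kcal/mol; a step of an unknown class can go by the rule by the count of molecules: add 4.5 kcal/mol to its electronic reaction energy, with a margin of 1.1 kcal/mol. That count is mostly of cycloadditions, though, and a whole class of any kind can lie outside its margin. In this one class 160 steps are counted: median correction +3.9 kcal/mol, four fifths of them between +3.1 kcal/mol and +4.7 kcal/mol; this step's own correction lies inside that range. On a further step of the class the estimate of the reaction energy with zero-point energy is its electronic reaction energy plus 3.9 kcal/mol, with a margin of 0.8 kcal/mol, that range's farthest reach from its median, which covers at least four in five of the counted steps; what the margin covers is the correction's spread, not the error of a reaction energy. This step by the count of molecules: -30.8 kcal/mol, against -31.6 kcal/mol from the calculation, a gap of 0.8 kcal/mol, inside the count's margin of 1.1 kcal/mol. By the class's median, -35.3 kcal/mol plus 3.9 kcal/mol, the estimate for this step is -31.4 kcal/mol: a gap of 0.2 kcal/mol to the computed -31.6 kcal/mol, inside the class's margin of 0.8 kcal/mol; here the class's rule comes nearer.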